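`CC/[N:1]=[C:5](\C)[N:7](C(F)F)[C:3](C)=O`

On the left of the drawing, N7 carries the difluoromethyl group and the acetyl group, whose carbonyl carbon is C3. N1 carries the ethyl group and is joined by a double bond to C5, which bears a methyl group. The reaction as drawn is `CC/[N:1]=[C:5](\C)[N:7](C(F)F)[C:3](C)=O>>CC[N:1](/[C:5](C)=[N:7]/C(F)F)[C:3](C)=O`. On the right, the acetyl group sits on N1 beside the ethyl group, and N7 keeps the difluoromethyl group. As drawn, from left to right, this step is a 1,3-shift of an acyl group between the two nitrogens of an amidine. In the same step C3-N1 forms and C3-N7 breaks, while C5-N1 drops to a single bond and N7-C5 rises to a double bond.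

From the structures, the forecaster pictured the lone pair on N1 adding to C3 and releasing C3-N7. It thought this swing toward C3 would demand a twisted and compressed arrangement. The forecaster reasoned that the difluoromethyl group would help a little by making N7 a better leaving nitrogen. It reasoned that the same group would also weaken the amide of the reactant. The forecaster judged the height of the barrier from these points. For the product, the forecaster expected a better amide with the acetyl group on the nitrogen that bears the ethyl group. It expected the difluoromethyl group to be better placed on the imine nitrogen. It thought both effects would favour the product, and it expected the step to run downhill.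

What follows is electronic energy at ωB97M-V/def2-TZVP on geometries from B3LYP-D3(BJ)/def2-SVP in the gas phase, with each barrier counted from the reactant at its lowest located minimum, wherever nothing else is named. The calculation finds a barrier of 27.3 kcal/mol at ωB97M-V/def2-TZVP//B3LYP-D3(BJ)/def2-SVP in the gas phase, in electronic energy, above the reactant at its lowest located minimum. The blind forecast of 31.0 kcal/mol for the barrier in electronic energy above the reactant at its lowest located minimum at ωB97M-V/def2-TZVP//B3LYP-D3(BJ)/def2-SVP in the gas phase turned out 3.7 kcal/mol too high.

Now the same saddle point in other kinds of energy. The first correction brings a barrier of 25.8 kcal/mol at ωB97M-V/def2-TZVP//B3LYP-D3(BJ)/def2-SVP in the gas phase, in electronic energy with zero-point energy, above the reactant at its lowest located minimum. Next comes a barrier of 25.8 kcal/mol at ωB97M-V/def2-TZVP//B3LYP-D3(BJ)/def2-SVP in the gas phase, in enthalpy, above the reactant at its lowest located minimum. Free energy then brings a barrier of 26.0 kcal/mol at ωB97M-V/def2-TZVP//B3LYP-D3(BJ)/def2-SVP in the gas phase, in free energy (harmonic, 1 atm), above the reactant at its lowest located minimum. Treating the low modes differently, the calculation has a barrier of 25.9 kcal/mol at ωB97M-V/def2-TZVP//B3LYP-D3(BJ)/def2-SVP in the gas phase, in free energy (low modes after Grimme, 1 atm), above the reactant at its lowest located minimum. A standard state fixes the reference amount to which a free energy refers: a set pressure for a gas, a set concentration for a dissolved species. At the other standard state the two values are a barrier of 26.0 kcal/mol at ωB97M-V/def2-TZVP//B3LYP-D3(BJ)/def2-SVP in the gas phase, in free energy (harmonic, 1 M), above the reactant at its lowest located minimum and a barrier of 25.9 kcal/mol at ωB97M-V/def2-TZVP//B3LYP-D3(BJ)/def2-SVP in the gas phase, in free energy (low modes after Grimme, 1 M), above the reactant at its lowest located minimum.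

The geometries can stay as they are while the level changes. On the geometries optimised at B3LYP-D3(BJ)/def2-SVP, the saddle point's and those of the minima on both sides, the barrier in electronic energy above the reactant at its lowest located minimum in the gas phase comes to 26.8 kcal/mol at B3LYP-D3(BJ)/def2-SVP, 25.8 kcal/mol at B3LYP-D3(BJ)/def2-TZVP, 26.3 kcal/mol at ωB97X-D/def2-TZVP and 27.3 kcal/mol at ωB97M-V/def2-TZVP. Two of these values can be set beside the one from the level of the geometries. Set against B3LYP-D3(BJ)/def2-SVP, B3LYP-D3(BJ)/def2-TZVP//B3LYP-D3(BJ)/def2-SVP moves the barrier, counted from the reactant at its lowest located minimum, by 1.0 kcal/mol: the two values count as about the same; both barriers are in electronic energy in the gas phase. Then, set against B3LYP-D3(BJ)/def2-SVP, ωB97X-D/def2-TZVP//B3LYP-D3(BJ)/def2-SVP moves the barrier, counted from the reactant at its lowest located minimum, by 0.5 kcal/mol: the two values count as about the same; both barriers are in electronic energy in the gas phase.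

Last comes the surrounding medium, with two continuum models for each of two solvents. Going from the gas phase to a conductor-like polarizable continuum model of toluene at B3LYP-D3(BJ)/def2-SVP, in electronic energy, lowers the barrier, counted from the reactant at its lowest located minimum, by 1.7 kcal/mol; going from the gas phase to the SMD (solvation model based on density) continuum model of toluene at B3LYP-D3(BJ)/def2-SVP, in electronic energy, lowers the barrier, counted from the reactant at its lowest located minimum, by 2.2 kcal/mol. For the second solvent, going from the gas phase to a conductor-like polarizable continuum model of acetonitrile at B3LYP-D3(BJ)/def2-SVP, in electronic energy, lowers the barrier, counted from the reactant at its lowest located minimum, by 3.2 kcal/mol; going from the gas phase to the SMD (solvation model based on density) continuum model of acetonitrile at B3LYP-D3(BJ)/def2-SVP, in electronic energy, lowers the barrier, counted from the reactant at its lowest located minimum, by 3.6 kcal/mol.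

The step ends at the product. The calculation has a reaction energy of -4.0 kcal/mol at ωB97M-V/def2-TZVP//B3LYP-D3(BJ)/def2-SVP in the gas phase, in electronic energy, between the reactant and the product, each at its lowest located minimum. The path closes with a reaction energy of -3.1 kcal/mol at ωB97M-V/def2-TZVP//B3LYP-D3(BJ)/def2-SVP in the gas phase, in electronic energy, between the minima at the two ends of the path. It also shows a reaction energy of -2.1 kcal/mol at B3LYP-D3(BJ)/def2-SVP in the gas phase, in electronic energy, between the minima at the two ends of the path. The blind forecast of -5.0 kcal/mol for the reaction energy in electronic energy between the reactant and the product, each at its lowest located minimum at ωB97M-V/def2-TZVP//B3LYP-D3(BJ)/def2-SVP in the gas phase turned out 1.0 kcal/mol too low, which counts as a hit.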